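`C[C@H](CC#CCN(C)C)[C:8](C)=[O:4].[FeH2:6]<-1<-2(<-[C-]#[O+])<-[P:3](CC[NH:5]1CC[P]2(C(C)C)C(C)C)(C(C)C)C(C)C`

On both sides of the step, Fe6 keeps its carbonyl ligand, P3, N5 and H6a, and the organic partner keeps the methyl group on C8, the stereocentre next to C8, and the chain that runs through the alkyne to the dimethylamino group. The step reads as follows: `C[C@H](CC#CCN(C)C)[C:8](C)=[O:4].[FeH2:6]<-1<-2(<-[C-]#[O+])<-[P:3](CC[NH:5]1CC[P]2(C(C)C)C(C)C)(C(C)C)C(C)C>>C[C@H](CC#CCN(C)C)[C@@H:8](C)[O-:4].[FeH+:6]<-1<-2(<-[C-]#[O+])<-[P:3](C(C)C)(CC[NH:5]2CC[P]1(C(C)C)C(C)C)C(C)C`. In the drawing an arrow marks a bond for which the ligand gives both electrons. The ligands of Fe6 at the start include carbon monoxide and an amine pincer with two diisopropylphosphino arms. In the pincer, an ethylene bridge links N5 to P3, and N5 carries H5. At the start, Fe6 carries H6b and H6a as hydrides, and the partner is a ketone with O4 on C8. The two molecules lie together as a single complex at the start. A neural network potential named OrbMol v2 gave both geometries and energies. Which hydride leaves the metal, H6b or H6a, and where does it land? As drawn, the step is a hydride transfer from iron to a carbonyl carbon, which gives an ion pair. As the drawing has it, C8-H6b forms, and Fe6-H6b breaks. The final form is drawn with a negative charge on O4, a positive charge on Fe6, and a new stereocentre at C8. Which spin state applies here? All three points were computed with paired spins, as a singlet. Bond lengths at the start and the end are left out, as too few were checked. How far along is H6b as the system crosses the barrier, still on iron or already on carbon? C8-H6b is 1.57 Å at the top of the barrier, and at the top of the barrier Fe6-H6b is 1.66 Å. Does O4 keep its bond to C8 meanwhile? O4-C8 is 1.26 Å at the top of the barrier. What of the atoms that stay on Fe6? Fe6-P3 reads 2.23 Å at the top of the barrier, and at the top of the barrier Fe6-H6a measures 1.53 Å. Fe6-N5 is 2.06 Å at the top of the barrier. Is H5 a bystander, or does it reach O4? N5-H5 is 1.03 Å at the top of the barrier, and at the top of the barrier O4···H5 is 2.02 Å. H5 stays on N5, and at the end it holds O4 in an ion pair, and its own move was not followed. Does H6b lose all contact with Fe6 in the final form? At the end H6b still bridges to Fe6, though the drawing shows no bond. How much energy does the transfer cost, and where does the final form lie against the start? OrbMol v2 aims to copy ωB97M-V/def2-TZVPD, and a small network trained at that level on like steps corrected its electronic energies. The electronic energies contain no zero-point energy, while a hydrogen moves in this step. Numbers mean gas-phase electronic energy, measured from the first minimum. The forward direction carries an activation barrier of 14.0 kcal/mol. Only one starting arrangement and conformer of the partners was followed. Counted from the start, the final form is 11.9 kcal/mol higher. The step also has a return barrier of 2.1 kcal/mol. How do these barriers stand against the error of the method? In one direction, forward or back, the barrier lies near the method's error. The earlier and later steps of the cycle were not computed.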